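Two bonds have to break in the step `Clc1ccccc1-c1ccc([C:8]2=[CH:7][C:9](=[O:3])[C:10](=[O:4])[O:2]2)cc1>>Clc1ccccc1-c1ccc([C:8]([CH:7]=[C:9]=[O:3])=[O:2])cc1.[C-:10]#[O+:4]`: O2-C10 and C10-C9, and no bond is drawn as forming. The step drawn here, read from left to right, is a loss of carbon monoxide from a furan-2,3-dione to an alpha-oxoketene. The reactant holds a five-membered ring of O2, C8, C7, C9 and C10, with a chlorinated biaryl group on C8 and with the exocyclic oxygens O3 on C9 and O4 on C10. Cutting both bonds frees C10 with its oxygen O4, and this pair leaves as carbon monoxide, while the ring opens to a chain. O2 stays on C8, and O2-C8 rises to a double bond; C7-C8 drops to a single bond, C9-C7 rises to a double bond, and C10-O4 rises to a triple bond. C9 ends up bonded to C7 and O3 alone, as the central carbon of the ketene unit.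

How high is the saddle point on the way to these two products? What does the step cost between the separate molecules? And how far do these two numbers differ from one level of theory to the next? The saddle point and the minima on both sides were optimised at B3LYP-D3(BJ)/def2-SVP; the other two levels, B3LYP/def2-SVP and PBE0-D3(BJ)/def2-SVP, are single points on those geometries. Unless something else is named, an energy here is an electronic energy at B3LYP-D3(BJ)/def2-SVP in the gas phase, and a barrier is counted from the reactant at its lowest located minimum. For the saddle point, the calculation finds a barrier of 28.8 kcal/mol in electronic energy above the reactant at its lowest located minimum at B3LYP-D3(BJ)/def2-SVP in the gas phase. The overall step carries a reaction energy in electronic energy between the separate, relaxed molecules of the two sides at B3LYP-D3(BJ)/def2-SVP in the gas phase that comes to 22.8 kcal/mol.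

Taking the dispersion term away leaves a calculation with a barrier of 29.0 kcal/mol in electronic energy above the reactant at its lowest located minimum at B3LYP/def2-SVP//B3LYP-D3(BJ)/def2-SVP in the gas phase. For the overall step it has a reaction energy in electronic energy between the separate, relaxed molecules of the two sides at B3LYP/def2-SVP//B3LYP-D3(BJ)/def2-SVP in the gas phase that comes to 19.8 kcal/mol. At B3LYP-D3(BJ)/def2-SVP, in electronic energy, the D3(BJ) dispersion term moves the barrier, counted from the reactant at its lowest located minimum, by 0.3 kcal/mol, which counts as about the same. The third level is PBE0-D3(BJ)/def2-SVP. Its calculation of the saddle point gives a barrier of 35.1 kcal/mol in electronic energy above the reactant at its lowest located minimum at PBE0-D3(BJ)/def2-SVP//B3LYP-D3(BJ)/def2-SVP in the gas phase. The overall step there carries a reaction energy in electronic energy between the separate, relaxed molecules of the two sides at PBE0-D3(BJ)/def2-SVP//B3LYP-D3(BJ)/def2-SVP in the gas phase that comes to 30.6 kcal/mol. In electronic energy in the gas phase, the change from B3LYP-D3(BJ)/def2-SVP to PBE0-D3(BJ)/def2-SVP//B3LYP-D3(BJ)/def2-SVP raises the barrier, counted from the reactant at its lowest located minimum, by 6.3 kcal/mol. Outside that comparison, ωB97M-V/def2-TZVP, which benchmarks usually find more accurate, gives this step a barrier of 28.4 kcal/mol and a reaction energy of +14.6 kcal/mol on the same geometries.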